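Which bonds between the labelled atoms are made and broken in `CC(=O)[C:7]#[N+:4][N-:9]C.Fc1cc(F)cc([C:5]#[N:1])c1>>CC(=O)[c:7]1[n:4][n:9](C)[c:5](-c2cc(F)cc(F)c2)[n:1]1`, and how high is the barrier of this step?

As drawn, from left to right, this step is a 1,3-dipolar cycloaddition of a nitrile imine to a nitrile.

Two bonds have to be made, C7-N1 and N9-C5, and none of the drawn bonds has to break. The nitrile imine holds its reacting atoms in a chain of three: C7 is triple-bonded to N4, and N4 is singly bonded to N9. N4 bears a positive formal charge and N9 a negative one. Beyond the chain, C7 carries an acetyl group and N9 carries a methyl group. The nitrile brings two reacting atoms, C5 and N1, joined by a triple bond. C5 carries a phenyl ring with fluorine at both positions meta to the cyano group, and N1 is a terminal atom with no substituent. The new feature of the product is a five-membered ring of C7, N4, N9, C5 and N1, in which C7-N4 and N1-C5, each drawn triple in the reactants, are ring bonds. In that ring C7 bears the acetyl group, N9 bears the methyl group and C5 bears the fluorinated phenyl ring, while N4 and N1 carry no substituent, and the product is drawn with no formal charges.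

Both barriers count from the separated molecules, at B3LYP-D3(BJ)/def2-SVP in the gas phase, with geometries and harmonic frequencies of that level; in this class two molecules meet at the saddle point. Vibrations keep half a quantum each even at absolute zero: the zero-point energy; its change on the way to the saddle point goes into the barrier. With zero-point energy the barrier of this step reads 2.7 kcal/mol, in electronic energy 2.0 kcal/mol: they differ by the correction, +0.7 kcal/mol. +0.8 kcal/mol is the median correction over 39 of the class's steps, and +0.5 kcal/mol to +1.3 kcal/mol holds four in five of them; the step told here lies inside that range. A margin of 0.5 kcal/mol around the electronic barrier plus 0.8 kcal/mol took in at least four in five of these steps: keep it for a further step. 2.0 kcal/mol plus 0.8 kcal/mol makes 2.8 kcal/mol; computed: 2.7 kcal/mol; the gap, 0.1 kcal/mol, lies inside the margin.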